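You start with the groups at the reacting atoms of `CCC(=O)[C:8](=[CH2:2])[C:5](C(=O)OC)=[N+:6]=[N-:3]>>CCC(=O)[C:8]1=[C:5](C(=O)OC)[N:6]=[N:3][CH2:2]1`: C5 carries a methyl ester group, and C8 carries a propanoyl group. The step drawn here, read from left to right, is a 1,5-electrocyclisation of a vinyldiazo compound to a 3H-pyrazole. What is the reactant, then? It is a diazo compound: C5 bears the two-nitrogen chain N6 and N3, with a formal positive charge on N6 and a formal negative charge on N3, and a single bond joins C5 to C8, the inner carbon of a vinyl unit. What stands at the other end of that unit? C2, a methylene end, doubly bonded to C8. Which bond is new? C2-N3 forms, joining the methylene end to the outer nitrogen. C2-C8 and C5-N6 drop to single bonds, and C8-C5 rises to a double bond. And the product? The formal charges on N6 and N3 are gone, and you are looking at a neutral molecule with a five-membered ring. Barriers are told in electronic energy, at B3LYP-D3(BJ)/def2-SVP; the structures are the gas-phase ones throughout, and a solvent model is laid on them in single-point calculations; a barrier is counted from the reactant at its lowest located minimum. This step has a barrier of 29.1 kcal/mol in a conductor-like polarizable continuum model of acetonitrile and one of 28.6 kcal/mol in the SMD (solvation model based on density) continuum model of acetonitrile, and the shift is -0.5 kcal/mol. Across the 97 steps counted in this class, the shifts centre on a median of -0.6 kcal/mol, with eight of ten inside -0.7 kcal/mol to -0.3 kcal/mol; this step, itself counted, lies within that span. As for a further step of this class, its barrier in the conductor-like model of acetonitrile less 0.6 kcal/mol stands for the one in the SMD model of acetonitrile; the margin on that is 0.3 kcal/mol (so far does the span reach from its median); such a margin leaves each model's own error aside. Taking this step as the case, 29.1 kcal/mol less 0.6 kcal/mol is 28.5 kcal/mol; computed in the SMD model of acetonitrile, the barrier is 28.6 kcal/mol; the gap, 0.1 kcal/mol, lies inside the margin; the barrier in the conductor-like model of acetonitrile, left as it is, lies 0.5 kcal/mol from the value computed in the SMD model of acetonitrile.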